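The forecaster reasoned that this step would be a thermal sigmatropic shift of hydrogen across a conjugated triene. As drawn, `[CH2:1]=[CH:5]/[C:11](=[CH:2]\[CH:9]=[CH:7]/[CH3:8])OC` goes over to `[CH2:8]=[CH:7]/[CH:9]=[CH:2]\[C:11](=[CH:5]/[CH3:1])OC`, and the chain that carries the shift is C8, C7, C9, C2, C11, C5, C1. The H8-C8 bond breaks and the H8-C1 bond forms. C5-C1, C2-C11 and C7-C9 drop to single bonds, while C8-C7, C9-C2 and C11-C5 rise to double bonds. The methoxy group sits on C11 in both structures.

What could such a shift cost? The forecaster reasoned that the triene would coil into a helix so that the hydrogen could pass antarafacially through a closed array of eight electrons. It judged that the coil would cost energy and that the cyclic delocalisation would help. It assumed that counting from the most stable extended conformer of the reactant would add a conformational penalty. A figure for the barrier should come from weighing those terms.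

And what of the balance between the two ends? The forecaster argued that the methoxy group would stay conjugated in the same way before and after the shift. It concluded that the step would be close to thermoneutral and that the transition state should be central and almost symmetric. It expected both partial bonds to carbon to be stretched to a similar degree. It expected H8-C1 to be marginally the shorter since C1 should be the more electron-rich end of the array.

What has to be known to test this? Three things: how high the barrier stands, how long the two bonds to H8 are at the saddle point, and where that point lies between the two ends. The energies need their terms fixed beforehand: energies are given in free energy (harmonic, 1 atm) at PBE0-D3(BJ)/def2-TZVP//B3LYP-D3(BJ)/def2-SVP in the gas phase, unless something else is named, and a barrier is counted from the reactant at its lowest located minimum.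

How high, then, is the climb? The calculation gives a barrier in free energy (harmonic, 1 atm) above the reactant at its lowest located minimum at PBE0-D3(BJ)/def2-TZVP//B3LYP-D3(BJ)/def2-SVP in the gas phase that comes to 24.5 kcal/mol. The blind forecast of 25.0 kcal/mol for the barrier in free energy (harmonic, 1 atm) above the reactant at its lowest located minimum at PBE0-D3(BJ)/def2-TZVP//B3LYP-D3(BJ)/def2-SVP in the gas phase was 0.5 kcal/mol too high, which counts as a hit. For the step as a whole, the computed result is a 2.3 kcal/mol reaction energy in free energy (harmonic, 1 atm) between the separate, relaxed molecules of the two sides at PBE0-D3(BJ)/def2-TZVP//B3LYP-D3(BJ)/def2-SVP in the gas phase.

Now the two bonds to the migrating hydrogen. The breaking bond opens with an H8-C8 distance of 1.11 Å at the reactant end of the path and stands, in the optimised structure, with an H8-C8 distance of 1.36 Å at the transition state. The forecast of 1.48 Å for H8-C8 was 0.12 Å too long, which counts as a hit. The forming bond closes with an H8-C1 distance of 1.11 Å at the product end of the path, and the saddle point has an H8-C1 distance of 1.38 Å at the transition state. The forecast of 1.46 Å for H8-C1 was 0.08 Å too long, which counts as a hit. Set side by side, H8-C1 at the transition state, 1.38 Å, and H8-C8, 1.36 Å, are about the same.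

Lengths alone leave open how far each bond has come. To put numbers on that, bond orders are Wiberg bond orders in the IAO basis and charges are IAO charges, at B3LYP-D3(BJ)/def2-SVP. The saddle point has H8-C1 with a bond order of 0.45 at the transition state and H8-C8 with a bond order of 0.47. H8-C1 stands at 47% of its change in bond order, and H8-C8 stands at 51% of its change in bond order. Along the chain, the carbon frame shows C8-C7 with a bond order of 1.36, C9-C2 with a bond order of 1.44 and C11-C5 with a bond order of 1.39. The remaining three bonds of the chain show C7-C9 with a bond order of 1.44, C2-C11 with a bond order of 1.34 and C5-C1 with a bond order of 1.37. On average the two forming and breaking bonds stand at 49% of their change in bond order, with a synchronicity of 0.97 at the transition state. H8-C8 and H8-C1 are about equally far along at the transition state, and along the path the bonds change in one stage.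

Where, then, does the saddle point lie between the two ends? The blind forecast that the transition state would be central holds: the transition state is central.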